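`C[C@:4]1(C2CCC2)[CH2:3][C:8](=O)[O:7]1`

A methyl group and a cyclobutyl group sit on C4, the ring carbon that carries the ring oxygen O7, and next to it stands the methylene carbon C3: `C[C@:4]1(C2CCC2)[CH2:3][C:8](=O)[O:7]1>>C[C:4](C1CCC1)=[CH2:3].O=[C:8]=[O:7]`. The step drawn here, read from left to right, is a loss of carbon dioxide from a beta-lactone ([2+2] cycloreversion to an alkene).

The reactant, `C[C@:4]1(C2CCC2)[CH2:3][C:8](=O)[O:7]1`, has a lactone ring of four atoms, running C4, C3, C8, O7 and back to C4. C8 is the carbonyl carbon: it is bonded to C3 and to O7 and carries an oxygen outside the ring through a double bond. O7 is the ester oxygen, with C8 on one side and C4 on the other. C3 carries two hydrogens, and C8 carries none. C4 carries no hydrogen either: its four neighbours are O7, C3, the methyl carbon and one carbon of the cyclobutyl group. All four are different, and C4 is the one stereocentre of the molecule as drawn. The cyclobutyl group holds a separate ring of four carbons, joined to C4 through one of them, and none of its bonds changes in this step. The methyl group is a bystander too.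

Two bonds of the lactone ring break, and they share no atom: C3-C8 and C4-O7. C3-C4 rises to a double bond, and O7-C8 rises to a double bond. No hydrogen changes its place in the drawing. The ring comes apart into two molecules. One is the alkene `[CH2:3]=[C:4](C)C1CCC1`, with a terminal methylene at C3 and a C4 that is no longer a stereocentre. The other is `O=[C:8]=[O:7]`, in which C8 holds two oxygens, O7 among them, by double bonds.

Electronic energies in the gas phase, barriers from the reactant at its lowest located minimum; both levels on geometries from B3LYP-D3(BJ)/def2-SVP. From B3LYP/def2-SVP to B3LYP-D3(BJ)/def2-SVP this step's barrier goes from 32.8 kcal/mol to 31.7 kcal/mol: by -1.1 kcal/mol. That move has a median of -0.8 kcal/mol in its class (166 steps computed alike) and runs from -1.3 kcal/mol to -0.5 kcal/mol in eight of ten: this step lies inside that span. The barrier at B3LYP/def2-SVP with the class's median added came within 0.5 kcal/mol of the barrier at B3LYP-D3(BJ)/def2-SVP in eight of ten or more of these steps: allow for as much on a next step of the class. Held against this step: the sum, 32.0 kcal/mol, lies 0.3 kcal/mol from the barrier at B3LYP-D3(BJ)/def2-SVP, 31.7 kcal/mol: inside the allowance.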